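Four paths leave the same two molecules, a diene, `CS(=O)(=O)/[CH:8]=[CH:4]/[CH:1]=[CH2:6]`, and an aldehyde, `c1cc(C[CH:7]=[O:2])co1`, and they differ in which atoms join and in the name, endo or exo, that the transition state carries. I start by reading the structures. The diene is a chain of four carbons, C8, C4, C1 and C6, with double bonds at C8-C4 and C1-C6. A methylsulfonyl group stands on C8. In the aldehyde, C7 is double-bonded to O2, and a methylene group links C7 to a furan ring.

Here is one way to join them, the endo ortho path: `CS(=O)(=O)/[CH:8]=[CH:4]/[CH:1]=[CH2:6].c1cc(C[CH:7]=[O:2])co1>>CS(=O)(=O)[C@@H:8]1[CH:4]=[CH:1][CH2:6][O:2][C@@H:7]1Cc1ccoc1`. Two bonds form on it, C8-C7 and C6-O2. A ring of six atoms closes. C7-O2 drops to a single bond, C8-C4 and C1-C6 drop to single bonds, and C4-C1 rises to a double bond. C8 and C7 end up as ring neighbours.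

The meta paths turn the aldehyde round: `CS(=O)(=O)/[CH:8]=[CH:4]/[CH:1]=[CH2:6].c1cc(C[CH:7]=[O:2])co1>>CS(=O)(=O)[C@@H:8]1[CH:4]=[CH:1][CH2:6][C@@H:7](Cc2ccoc2)[O:2]1`. Now C6-C7 forms and C8-O2 forms. The ring again has six atoms, but O2 now stands between C8 and C7. That is the first branching of the fork.

The second branching keeps the bonds and changes the name. The ortho products `CS(=O)(=O)[C@@H:8]1[CH:4]=[CH:1][CH2:6][O:2][C@@H:7]1Cc1ccoc1` and `CS(=O)(=O)[C@H:8]1[CH:4]=[CH:1][CH2:6][O:2][C@@H:7]1Cc1ccoc1` differ in the configuration drawn at C8. The meta products `CS(=O)(=O)[C@@H:8]1[CH:4]=[CH:1][CH2:6][C@@H:7](Cc2ccoc2)[O:2]1` and `CS(=O)(=O)[C@H:8]1[CH:4]=[CH:1][CH2:6][C@@H:7](Cc2ccoc2)[O:2]1` differ at C8 as well.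

I have three open questions. Which pair of new bonds goes with which barrier? Does endo or exo change the height? How do the two new bonds stand at each transition state?

I take the paths one at a time. On each, the reacting atoms form a ring of six atoms at the transition state. I need one convention for the bond data: the bond orders are of Wiberg's kind, in the IAO basis, at B3LYP-D3(BJ)/def2-SVP.

I start with endo ortho. Its optimised structure has lengths of 2.11 Å for C8-C7 and 1.93 Å for C6-O2 at the transition state of the endo ortho path. How far has each bond come? C8-C7 has made 45% of its change in bond order, and C6-O2 has made 42% of its change in bond order.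

Exo meta is next, with the other pair of new bonds. The calculation finds lengths of 2.01 Å for C6-C7 and 2.04 Å for C8-O2 at the transition state of the exo meta path. On the bond orders, C6-C7 has made 50% of its change in bond order, and C8-O2 has made 35% of its change in bond order.

Endo meta has that same pair. Here the computed structure shows lengths of 1.96 Å for C6-C7 and 2.09 Å for C8-O2 at the transition state of the endo meta path. Again I check the bond orders: C6-C7 has made 52% of its change in bond order, and C8-O2 has made 31% of its change in bond order.

Exo ortho brings me back to C8-C7 and C6-O2. The saddle point has lengths of 2.16 Å for C8-C7 and 1.93 Å for C6-O2 at the transition state of the exo ortho path. For the progress, C8-C7 has made 42% of its change in bond order, and C6-O2 has made 42% of its change in bond order.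

Now I ask how high each transition state stands. Unless something else is named, an energy here is an electronic energy at ωB97M-V/def2-TZVP on geometries from B3LYP-D3(BJ)/def2-SVP in the gas phase and a barrier is counted from the separated molecules. Across the four paths, in rising order of the barrier in electronic energy above the separated molecules at ωB97M-V/def2-TZVP//B3LYP-D3(BJ)/def2-SVP in the gas phase: the endo ortho path, 20.9 kcal/mol, and the exo ortho path, 21.8 kcal/mol, about the same; the endo meta path, 24.5 kcal/mol; the exo meta path, 25.6 kcal/mol.

I compare the pairs one by one, starting with the two ortho paths. The barrier in electronic energy above the separated molecules at ωB97M-V/def2-TZVP//B3LYP-D3(BJ)/def2-SVP in the gas phase of the endo ortho path and that of the exo ortho path lie 0.9 kcal/mol apart, which counts as about the same. Can I name one of these two? The endo ortho path and the exo ortho path lie too close to name a winner.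

What does the choice of bonds do between the two endo paths? The barrier in electronic energy above the separated molecules at ωB97M-V/def2-TZVP//B3LYP-D3(BJ)/def2-SVP in the gas phase of the endo meta path lies 3.6 kcal/mol above that of the endo ortho path. And what of endo ortho beside exo meta, which differ in both respects? The barrier in electronic energy above the separated molecules at ωB97M-V/def2-TZVP//B3LYP-D3(BJ)/def2-SVP in the gas phase of the endo ortho path lies 4.7 kcal/mol below that of the exo meta path.

I also want a second set of barriers for the same four structures. Endo ortho has a barrier of 12.0 kcal/mol in electronic energy above the separated molecules at B3LYP-D3(BJ)/def2-SVP in the gas phase on the endo ortho path. Exo meta has a barrier of 18.6 kcal/mol in electronic energy above the separated molecules at B3LYP-D3(BJ)/def2-SVP in the gas phase on the exo meta path. Endo meta has a barrier of 16.3 kcal/mol in electronic energy above the separated molecules at B3LYP-D3(BJ)/def2-SVP in the gas phase on the endo meta path. Exo ortho has a barrier of 13.3 kcal/mol in electronic energy above the separated molecules at B3LYP-D3(BJ)/def2-SVP in the gas phase on the exo ortho path.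

Next I turn to the transition states themselves, one question at a time. Where on the path do they stand? The transition state is central in all four paths. How do the two new bonds compare on the ortho paths? At the transition state of the endo ortho path, C8-C7 and C6-O2 are about equally far along, and at the transition state of the exo ortho path, C6-O2 and C8-C7 are about equally far along. And on endo meta? At the transition state of the endo meta path, C8-O2 is less advanced than C6-C7.

That leaves the far side of each path, the four products. In the calculation, in rising order of the reaction energy in electronic energy between the separate, relaxed molecules of the two sides at ωB97M-V/def2-TZVP//B3LYP-D3(BJ)/def2-SVP in the gas phase: the exo meta path, -31.9 kcal/mol; the exo ortho path, -30.0 kcal/mol, and the endo ortho path, -29.8 kcal/mol, about the same; the endo meta path, -28.0 kcal/mol.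

Does the reaction energy go along with the barrier here?

Among the four paths, in three of the five pairs that differ in both, the lower barrier in electronic energy above the separated molecules at ωB97M-V/def2-TZVP//B3LYP-D3(BJ)/def2-SVP in the gas phase goes with the higher reaction energy between the separate, relaxed molecules of the two sides, in the other two with the lower: the two do not go one way together.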